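`CO[C:1]([CH:2]=[CH2:3])=[CH2:9].N#Cc1cccc([CH:8]=[O:5])c1`

The ring of reacting atoms at the saddle point has six members, C9, C1, C2, C3, O5 and C8, and the transition state is exo; the step reads `CO[C:1]([CH:2]=[CH2:3])=[CH2:9].N#Cc1cccc([CH:8]=[O:5])c1>>CO[C:1]1=[CH:2][CH2:3][O:5][C@@H:8](c2cccc(C#N)c2)[CH2:9]1`. The step drawn here, read from left to right, is a hetero-Diels-Alder reaction of a diene with a heterodienophile. In the diene `[CH2:3]=[CH:2][C:1](=[CH2:9])OC`, C1 carries the methoxy group and is bonded to C2 and to C9; one double bond joins C2 to C3, and another joins C1 to C9. In the heterodienophile `N#Cc1cccc([CH:8]=[O:5])c1`, the aldehyde carbon C8 is doubly bonded to O5 and carries the benzene ring with the cyano group. Two bonds form, C9-C8 and C3-O5, one at each end of the diene. C9-C1 drops to a single bond, C2-C3 drops to a single bond, C8-O5 drops to a single bond, and C1-C2 rises to a double bond. The product `CO[C:1]1=[CH:2][CH2:3][O:5][C@@H:8](c2cccc(C#N)c2)[CH2:9]1` holds a six-membered ring containing O5, with the methoxy group on its remaining double bond.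

The saddle point and the minima on both sides were optimised at B3LYP-D3(BJ)/def2-SVP, and every other level here is a single point on those structures. How high is the barrier at the level of the optimisation? What do the other levels give for this saddle point? How far does each of them stand from the value of the optimisation? Unless the sentence names something else, read every energy as electronic energy at B3LYP-D3(BJ)/def2-SVP in the gas phase and every barrier as measured from the separated molecules. The optimisation itself delivers a 19.1 kcal/mol barrier at B3LYP-D3(BJ)/def2-SVP in the gas phase, in electronic energy, above the separated molecules. Among the single points, one yields an 18.4 kcal/mol barrier at PBE0-D3(BJ)/def2-TZVP//B3LYP-D3(BJ)/def2-SVP in the gas phase, in electronic energy, above the separated molecules. A further single point yields a 24.3 kcal/mol barrier at M06-2X/def2-TZVP//B3LYP-D3(BJ)/def2-SVP in the gas phase, in electronic energy, above the separated molecules. The third brings a 23.7 kcal/mol barrier at ωB97M-V/def2-TZVP//B3LYP-D3(BJ)/def2-SVP in the gas phase, in electronic energy, above the separated molecules.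

Now the two sides of the step, the open-chain diene with the aldehyde on one and the ring on the other. The optimisation delivers a reaction energy of -24.6 kcal/mol at B3LYP-D3(BJ)/def2-SVP in the gas phase, in electronic energy, between the separate, relaxed molecules of the two sides. In the sequence used for the barriers, the single points come to a reaction energy of -28.9 kcal/mol at PBE0-D3(BJ)/def2-TZVP//B3LYP-D3(BJ)/def2-SVP in the gas phase, in electronic energy, between the separate, relaxed molecules of the two sides, then a reaction energy of -26.4 kcal/mol at M06-2X/def2-TZVP//B3LYP-D3(BJ)/def2-SVP in the gas phase, in electronic energy, between the separate, relaxed molecules of the two sides. The third brings a reaction energy of -26.1 kcal/mol at ωB97M-V/def2-TZVP//B3LYP-D3(BJ)/def2-SVP in the gas phase, in electronic energy, between the separate, relaxed molecules of the two sides.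

What remains is the distance of each barrier from that of the optimisation, taken level by level. In electronic energy in the gas phase, the change from B3LYP-D3(BJ)/def2-SVP to PBE0-D3(BJ)/def2-TZVP//B3LYP-D3(BJ)/def2-SVP moves the barrier, counted from the separated molecules, by 0.7 kcal/mol: the two values count as about the same. Then comes M06-2X/def2-TZVP: in electronic energy in the gas phase, the change from B3LYP-D3(BJ)/def2-SVP to M06-2X/def2-TZVP//B3LYP-D3(BJ)/def2-SVP raises the barrier, counted from the separated molecules, by 5.2 kcal/mol. The third shift concerns ωB97M-V/def2-TZVP: in electronic energy in the gas phase, the change from B3LYP-D3(BJ)/def2-SVP to ωB97M-V/def2-TZVP//B3LYP-D3(BJ)/def2-SVP raises the barrier, counted from the separated molecules, by 4.6 kcal/mol.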